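Student: In `COC[N:2]=[N+:8]=[N-:4].CN(C)[CH:1]=[CH2:9]>>COC[N:2]1[N:8]=[N:4][C@@H:1](N(C)C)[CH2:9]1`, which bonds have to be made and which have to be broken?

Tutor: Two bonds form: N2-C9 joins the methylene end of the alkene to the substituted end of the azide, and N4-C1 joins the azide's terminal nitrogen to the carbon that bears the dimethylamino group. As drawn, from left to right, this step is a 1,3-dipolar cycloaddition of an azide to an alkene. The azide `COC[N:2]=[N+:8]=[N-:4]` has a chain of three nitrogens running N2, N8, N4, with a formal positive charge on N8 and a formal negative charge on N4, and N2 carries a methoxymethyl group. The alkene `[CH2:9]=[CH:1]N(C)C` has a bare methylene at C9, while C1 carries one hydrogen besides its amino group. None of the bonds drawn in the two reactants breaks. N2-N8 drops to a single bond, and C9-C1 drops to a single bond. The product `COC[N:2]1[CH2:9][C@H:1](N(C)C)[N:4]=[N:8]1` has no formal charges as drawn, and its new five-membered ring consists of N2, N8, N4, C1 and C9. C1 is a stereocentre in the product, drawn with one defined configuration.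

Barriers are told in electronic energy, at B3LYP-D3(BJ)/def2-SVP; the geometries are those optimised in the gas phase, and a solvent model enters by single-point energies on them; barriers are heights above the separated molecules. In the gas phase this step's barrier is 17.3 kcal/mol; in a conductor-like polarizable continuum model of toluene it is 17.8 kcal/mol; that makes a shift of +0.5 kcal/mol. With 759 steps of this class counted, eight of ten shifts lie from +0.4 kcal/mol to +1.6 kcal/mol, around a median of +0.9 kcal/mol; this step, itself counted, lies within that span. For a further step that belongs to this class, the barrier in the conductor-like model of toluene is estimated as the one in the gas phase plus 0.9 kcal/mol, plus or minus 0.7 kcal/mol, the span's greatest distance from the median; the margin is as wide as the shift scatters in the class and says nothing of a model's accuracy; at 0.7 kcal/mol the margin is over half of the median's 0.9 kcal/mol: the rule says which way the barrier shifts rather than how far. Taking this step as the case, 17.3 kcal/mol plus 0.9 kcal/mol is 18.2 kcal/mol, beside 17.8 kcal/mol computed in the conductor-like model of toluene; the gap, 0.4 kcal/mol, lies inside the margin; without the 0.9 kcal/mol of the rule the gap is 0.5 kcal/mol. This step's gas-phase barrier is better taken from ωB97M-V/def2-TZVP, which on the same geometries gives 24.7 kcal/mol.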